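At the reactant end of the path every bond stands as drawn on the left of `CC(C)[N:3]=[N+:6]=[N-:2].C[C:9](C)=[CH:4]OC(F)(F)F>>CC(C)[N:3]1[N:6]=[N:2][C@H:4](OC(F)(F)F)[C:9]1(C)C`. One partner is an azide: a chain of three nitrogen atoms in which N3 carries the isopropyl group, N6 sits in the middle with the formal positive charge, and N2 stands at the open end with the formal negative charge. The other partner is an alkene whose double bond joins C9 and C4. C9 bears two methyl groups; C4 bears one hydrogen and the oxygen of a trifluoromethoxy group.

As drawn, from left to right, this step is a 1,3-dipolar cycloaddition of an azide to an alkene.

Two bonds form, N3-C9 and N2-C4, and C9-C4 and N3-N6 each drop to a single bond. The labels pair the nitrogen that holds the isopropyl group with the carbon that holds the two methyl groups, and the open-end nitrogen with the carbon that holds the oxygen. The product `CC(C)N1N=N[C@H](OC(F)(F)F)C1(C)C` is a five-membered ring of three nitrogen atoms in a row and two carbon atoms, with a stereocentre drawn at the carbon that holds the oxygen. Three matters are open, and each is taken up as the path reaches it: the place of the transition state, the height of the barrier, and the progress of the forming bonds at that transition state.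

What follows is electronic energy at B3LYP-D3(BJ)/def2-SVP in the gas phase, with each barrier counted from the complex of the two partners, wherever nothing else is named. The bond orders are of Wiberg's kind, in the IAO basis. The atoms to watch are N3 and C9 on one side and N2 and C4 on the other. In the calculation, at 23% of the stretch of the path in which the bonds change, the electronic energy at B3LYP-D3(BJ)/def2-SVP in the gas phase is 21.5 kcal/mol above the complex of the two partners, with N3-C9 at 2.32 Å (bond order 0.15), N2-C4 at 2.32 Å (0.17).

Where does the transition state lie? The transition state comes at 40% of the stretch of the path in which the bonds change. How high is the barrier at that point? The computed climb comes out as a 24.3 kcal/mol barrier above the complex of the two partners, in electronic energy at B3LYP-D3(BJ)/def2-SVP in the gas phase. Beside it stands a 28.4 kcal/mol barrier above the complex of the two partners, in electronic energy at ωB97M-V/def2-TZVP//B3LYP-D3(BJ)/def2-SVP in the gas phase. How far have the two forming bonds come at the transition state? At the transition state the two forming bonds stand, on average, at 34% of their change in bond order; under 40% counts as early and over 60% as late, so it is early; the per cent of the stretch measures something else, the place on the way. Along the path the bonds change in one stage.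

The next look goes to the same atoms, N3 and C9, N2 and C4. At 74% of the stretch of the path in which the bonds change, the electronic energy at B3LYP-D3(BJ)/def2-SVP in the gas phase is 10.4 kcal/mol above the complex of the two partners, with N3-C9 at 1.88 Å (bond order 0.67), N2-C4 at 1.72 Å (0.80). At 74% of that stretch the path is not yet at its end: the energy there lies 29.8 kcal/mol above the minimum at the product end of the path. The calculation gives a -19.4 kcal/mol reaction energy between the minima at the two ends of the path, in electronic energy at B3LYP-D3(BJ)/def2-SVP in the gas phase.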